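How far along its path does the saddle point of this step lie, how does that go with the reaction energy, and does this step go with its class?

At the reactant end of the path, before any bond has started to change, two molecules are still unjoined: the pyrone `Cc1ccc(=O)oc1` and the alkyne `C#CC(=O)N(C)C`. With labels on the reacting atoms, the step is drawn as `C[c:9]1[cH:2][cH:1]c(=O)o[cH:8]1.CN(C)C(=O)[C:7]#[CH:4]>>CN(C)C(=O)[C:7]1=[CH:4][C@H:8]2OC(=O)[C@@H:1]1[CH:2]=[C:9]2C`. The step drawn here, read from left to right, is a Diels-Alder reaction of a 2-pyrone with an alkyne.

The pyrone is a six-membered ring of five carbons and one oxygen, a cyclic ester whose carbonyl carbon is bonded to the ring oxygen. Going round from the carbonyl carbon, the ring runs C1, C2, C9, C8 and then the ring oxygen. C1, C2 and C8 each carry a hydrogen, and C9 carries a methyl group. C1 stands next to the carbonyl carbon, and C8 stands next to the ring oxygen and to the methyl-bearing C9. Written with alternating bonds, the ring has double bonds at C1-C2 and C9-C8 and a single bond at C2-C9. The alkyne has two carbons joined by a triple bond: C4 is the terminal carbon and carries a hydrogen, and C7 carries the dimethylamide group through that group's carbonyl carbon.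

Two bonds form in this step. C1-C7 joins the ring carbon next to the carbonyl carbon to the amide-bearing alkyne carbon, and C8-C4 joins the ring carbon next to the ring oxygen to the terminal alkyne carbon. No bond breaks as drawn. C1-C2 drops to a single bond, C9-C8 drops to a single bond, C2-C9 rises to a double bond, and C7-C4 drops from a triple to a double bond.

In the product, C1 and C8 each carry four single bonds, one of them to hydrogen, and they are the two bridgeheads of a bicyclic lactone. Three bridges of two atoms each link them: C2 and C9, now doubly bonded; C4 and C7, also doubly bonded; and the carbonyl carbon with the ring oxygen. The methyl group stands on the bridge carbon bonded to C8, and the dimethylamide group stands on the bridge carbon bonded to C1.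

A bond's progress is the share made of its change in Wiberg bond order from end to end of the path; the energies, electronic, in the gas phase, at B3LYP-D3(BJ)/def2-SVP, count from the complex of the two partners. 26.7 kcal/mol up to the saddle point, -27.1 kcal/mol from end to end of the path. The saddle point in numbers: C1-C7 2.42 Å (bond order 0.24) and C8-C4 2.06 Å (bond order 0.42). At the saddle point the two forming bonds have come 34% of their way on the mean; its class, 157 steps computed alike, has a median of 33%, with eight of ten from 31% to 35%: this step lies at the upper edge of that span, within a point of its end. Halved at the median of their reaction energies, -31.9 kcal/mol, these steps show a median of 32% at the saddle points of the more downhill half and of 34% in the other half: in this class the bonds have come less far at the saddle points of the more downhill steps; this step is of the less downhill half. Beside two other classes computed alike, from the most downhill on, each with its median reaction energy and the median of how far the bonds have come at its saddle points: 44 steps of the kind an uncatalysed four-centre hydrosilylation of a carbonyl group: -36.5 kcal/mol, 42%; this step's own class, 157 steps: -31.9 kcal/mol, 33%; 509 steps of the kind a Cope rearrangement: -2.0 kcal/mol, 49%. On a next step of this step's class allow for 2 points to either side of the class's median: eight of ten or more of its steps lie within that; less far the more downhill that next step is.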